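Start from the drawing: `Clc1ccc([N:5]=[N+:2]=[N-:4])cc1.CS[C:3]#[CH:9]>>CS[c:3]1[n:4][n:2][n:5](-c2ccc(Cl)cc2)[cH:9]1`. The azide `[N-:4]=[N+:2]=[N:5]c1ccc(Cl)cc1` carries a chlorophenyl ring on N5, N2 is its central nitrogen and N4 its terminal one. The alkyne `[CH:9]#[C:3]SC` has a methylthio group on C3 and a hydrogen on C9. In the methyl member the alkyne is `[CH:9]#[C:3]C`, with a methyl group on C3 and again a hydrogen on C9. The azide is the same in both reactions. Two bonds form, N5-C9 and N4-C3, and they close the ring of the product `CSc1cn(-c2ccc(Cl)cc2)nn1`. So the group that varies sits directly on an atom that gains a bond, and it is attached through sulfur in one member and through carbon in the other.

The forecaster reasoned that the sulfur lone pair would raise the occupied alkyne orbital. It reasoned that the antibonding orbital of the carbon-sulfur bond would pull the vacant alkyne orbital down. Both frontier gaps to the aryl azide should narrow. A methyl group would perturb those orbitals only slightly. The forecaster argued that partial negative charge would build on C3 as C9 engages N5. Sulfur on C3 should stabilize that charge, and methyl should offer nothing comparable. The forecaster expected little penalty from the methylthio group at the slim N4 end of the azide. The forecaster concluded that the methylthio member would have the lower barrier and that the gap could be given a figure.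

Unless the sentence names something else, read every energy as electronic energy at ωB97M-V/def2-TZVP on geometries from B3LYP-D3(BJ)/def2-SVP in the gas phase and every barrier as measured from the separated molecules. On the ordering of the pair, the blind forecast that the methylthio member would have the lower barrier holds: the barrier in electronic energy above the separated molecules at ωB97M-V/def2-TZVP//B3LYP-D3(BJ)/def2-SVP in the gas phase for the methyl member, 20.9 kcal/mol, is higher than that for the methylthio member, 18.8 kcal/mol. The blind forecast of 1.5 kcal/mol for the gap by which the methylthio member would lie below the other, both barriers taken in electronic energy above the separated molecules at ωB97M-V/def2-TZVP//B3LYP-D3(BJ)/def2-SVP in the gas phase, came out 0.6 kcal/mol too small, which counts as a hit. Going across the pair, the barrier in electronic energy above the separated molecules at ωB97M-V/def2-TZVP//B3LYP-D3(BJ)/def2-SVP in the gas phase of the methylthio member lies 2.1 kcal/mol below that of the methyl member.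

Next come the two transition states, one bond at a time. The bond orders are of Wiberg's kind, in the IAO basis, at B3LYP-D3(BJ)/def2-SVP. The group stands on C3. The bond to look at now is N4-C3, the new bond at that atom. N4-C3 at the transition state of the methylthio member, 2.23 Å, is longer than that bond at the transition state of the methyl member, 2.15 Å. The other new bond, N5-C9, reaches C9, the atom next to C3. N5-C9 at the transition state of the methylthio member, 2.15 Å, is shorter than that bond at the transition state of the methyl member, 2.21 Å. Inside the methylthio member, N5-C9 at the transition state of the methylthio member, 2.15 Å, is shorter than N4-C3, 2.23 Å. Inside the methyl member, N5-C9 at the transition state of the methyl member, 2.21 Å, is longer than N4-C3, 2.15 Å.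

How far along is each bond, then? N5-C9 and N4-C3 are about equally far along at the transition state of the methylthio member, and at the transition state of the methyl member, N4-C3 and N5-C9 are about equally far along. The two members are about the same in the share of its change in bond order that N5-C9 has made and the share of its change in bond order that N4-C3 has made, all at the transition state. Where on the path does the saddle point sit? The transition state is early in both members. And where does the step end? The reaction energy in electronic energy between the separate, relaxed molecules of the two sides at ωB97M-V/def2-TZVP//B3LYP-D3(BJ)/def2-SVP in the gas phase for the methyl member, -70.8 kcal/mol, and that for the methylthio member, -71.0 kcal/mol, are about the same. One more pair of barriers is worth keeping in these notes: the barrier in electronic energy above the separated molecules at B3LYP-D3(BJ)/def2-SVP in the gas phase for the methyl member, 15.1 kcal/mol, is higher than that for the methylthio member, 13.3 kcal/mol.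

Does the barrier go along with the N4-C3 distance at the transition state in this pair?

In this pair the lower barrier in electronic energy above the separated molecules at ωB97M-V/def2-TZVP//B3LYP-D3(BJ)/def2-SVP in the gas phase goes with the longer N4-C3 distance at the transition state.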